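Student: When somebody quotes a barrier for this fragmentation, which number do they mean, and how does it depend on the level named beside it?

Tutor: Let us begin with the structure, `N[C@H:6]([C:5](=O)O)[C@@H:2](O)[O:3]O`. C6 carries an amino group and the carboxyl carbon C5. Its neighbour C2 carries a hydroxyl group and a hydroperoxy group, and O3 is the oxygen of that group bound to C2. The products are `N/[CH:6]=[CH:2]\O` and `O=[C:5](O)[O:3]O`. Comparing the two sides shows what has to happen. The bond C6-C5 breaks, so the carboxyl group leaves C6. The bond C2-O3 breaks, so the hydroperoxy group leaves C2. The bond C5-O3 forms and joins the two departing groups into the peroxy acid. C2-C6, drawn single in the reactant, rises to a double bond in the enol that still holds the amino and hydroxyl groups. The four labelled atoms C2, O3, C5 and C6 are the reacting atoms, and at the saddle point they form a ring of four atoms.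

Now the open questions. How high is the climb to that ring? What does the same saddle point give when other levels are applied to it? Before any energy, the convention: barriers are counted from the minimum at the reactant end of the path; unless something else is named they are given in electronic energy, in the gas phase, at B3LYP-D3(BJ)/def2-SVP. The saddle point and the minima on both sides were optimised at that level, and each other level is a single point on those structures.

At the geometry's own level the calculation finds a 48.1 kcal/mol barrier in electronic energy above the minimum at the reactant end of the path at B3LYP-D3(BJ)/def2-SVP in the gas phase. The products then lie at a reaction energy of 9.3 kcal/mol in electronic energy between the minima at the two ends of the path at B3LYP-D3(BJ)/def2-SVP in the gas phase.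

Next, the level of the same name with its dispersion term left off, which yields a 48.0 kcal/mol barrier in electronic energy above the minimum at the reactant end of the path at B3LYP/def2-SVP//B3LYP-D3(BJ)/def2-SVP in the gas phase. As for that term, at B3LYP-D3(BJ)/def2-SVP, in electronic energy, the D3(BJ) dispersion term moves the barrier, counted from the minimum at the reactant end of the path, by 0.1 kcal/mol, which counts as about the same. For the step as a whole this level has a reaction energy of 8.8 kcal/mol in electronic energy between the minima at the two ends of the path at B3LYP/def2-SVP//B3LYP-D3(BJ)/def2-SVP in the gas phase.

The remaining level differs in both parts of its name. Computed there, the step has a 51.2 kcal/mol barrier in electronic energy above the minimum at the reactant end of the path at ωB97M-V/def2-TZVP//B3LYP-D3(BJ)/def2-SVP in the gas phase, and its two ends are separated by a reaction energy of 11.6 kcal/mol in electronic energy between the minima at the two ends of the path at ωB97M-V/def2-TZVP//B3LYP-D3(BJ)/def2-SVP in the gas phase. Set against the geometry's own level, going from B3LYP-D3(BJ)/def2-SVP to ωB97M-V/def2-TZVP//B3LYP-D3(BJ)/def2-SVP, in electronic energy in the gas phase, raises the barrier, counted from the minimum at the reactant end of the path, by 3.2 kcal/mol.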